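In `c1ccc([N-:9][N+:1]#[CH:7])cc1` a phenyl ring sits on N9, N1 stands between N9 and C7, and C7 carries a hydrogen and no other group. In `C1CC1[C:6]#[CH:4]` a cyclopropyl group sits on C6, and C4, at the other end of the triple bond, carries hydrogen. The reacting ends of the first molecule are N9 and C7, and those of the second are C4 and C6. Two orientations are open to this pair, each forming two bonds. On the substituted carbon at nitrogen path, C7-C4 and N9-C6 form and the ring of `c1ccc(-[n:9]2[n:1][cH:7][cH:4][c:6]2C2CC2)cc1` closes, with the cyclopropyl-bearing C6 bonded directly to the phenyl-bearing N9. On the substituted carbon at carbon path, C7-C6 and N9-C4 form and the ring of `c1ccc(-[n:9]2[n:1][cH:7][c:6](C3CC3)[cH:4]2)cc1` closes, with C6 standing between C7 and C4.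

A forecast from the structures alone would start from the orbitals at the reacting ends. The forecaster reasoned that C7 would carry the larger coefficient of the dipole's ends and would pair with the alkyne carbon of larger coefficient. The forecaster assumed that the cyclopropyl group would act as a donor through its bent bonds. That donation should give C4 the larger coefficient in the occupied orbital of the triple bond and should leave C6 the electron-poor end. Pairing C7 with C4 should then join the two atoms of larger coefficient. A partial positive charge at C6 should also find support from the cyclopropyl group as N9 closes the second bond. The forecaster judged that the phenyl and cyclopropyl groups would oppose this path as neighbours on the new ring. The forecaster judged that the electronic preference would outweigh that effect. The forecaster expected that the path forming C7-C4 and N9-C6 would have the lower barrier, and it guessed the size of the gap between the two paths.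

The setting, unless another is named: electronic energy, ωB97M-V/def2-TZVP//B3LYP-D3(BJ)/def2-SVP, the gas phase, with a barrier measured from the separated molecules. The blind forecast that the substituted carbon at nitrogen path would have the lower barrier holds: the barrier in electronic energy above the separated molecules at ωB97M-V/def2-TZVP//B3LYP-D3(BJ)/def2-SVP in the gas phase on the substituted carbon at carbon path, 10.1 kcal/mol, is higher than that on the substituted carbon at nitrogen path, 8.0 kcal/mol. As for the size of the gap, the blind forecast of 2.0 kcal/mol for the gap by which the substituted carbon at nitrogen path would lie below the other, both barriers taken in electronic energy above the separated molecules at ωB97M-V/def2-TZVP//B3LYP-D3(BJ)/def2-SVP in the gas phase, came out 0.1 kcal/mol too small, which counts as a hit.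

The next question is how each path looks at its saddle point. At each transition state the reacting atoms form a ring of five atoms. By bond order is meant the Wiberg bond order in the IAO basis, at B3LYP-D3(BJ)/def2-SVP. The saddle point of the substituted carbon at nitrogen path shows 2.29 Å for C7-C4 and 2.62 Å for N9-C6 at the transition state of the substituted carbon at nitrogen path. There the two forming bonds have made 14% of their change in bond order on average, with a synchronicity of 0.74 at the transition state of the substituted carbon at nitrogen path. The saddle point of the substituted carbon at carbon path shows 2.30 Å for C7-C6 and 2.46 Å for N9-C4 at the transition state of the substituted carbon at carbon path. On this path the two forming bonds have made 16% of their change in bond order on average, with a synchronicity of 0.89 at the transition state of the substituted carbon at carbon path. At the transition state of the substituted carbon at carbon path, C7-C6 and N9-C4 are about equally far along.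

With both paths followed to their saddle points, the substituted carbon at nitrogen path is favoured over the substituted carbon at carbon path, of the paths computed, and the barrier in electronic energy above the separated molecules at ωB97M-V/def2-TZVP//B3LYP-D3(BJ)/def2-SVP in the gas phase of the substituted carbon at nitrogen path lies 2.1 kcal/mol below that of the substituted carbon at carbon path.

Set side by side, the synchronicity at the transition state of the substituted carbon at carbon path, 0.89, is larger than that at the transition state of the substituted carbon at nitrogen path, 0.74. On the progress of the forming bonds, the mean share of their change in bond order that the two forming bonds have made at the transition state of the substituted carbon at carbon path, 16%, and that at the transition state of the substituted carbon at nitrogen path, 14%, are about the same. The transition state is early in both paths. On the product side, the reaction energy in electronic energy between the separate, relaxed molecules of the two sides at ωB97M-V/def2-TZVP//B3LYP-D3(BJ)/def2-SVP in the gas phase on the substituted carbon at carbon path, -108.1 kcal/mol, is higher than that on the substituted carbon at nitrogen path, -109.8 kcal/mol. For the level that supplied the geometries, the barrier in electronic energy above the separated molecules at B3LYP-D3(BJ)/def2-SVP in the gas phase on the substituted carbon at carbon path, 7.0 kcal/mol, is higher than that on the substituted carbon at nitrogen path, 4.2 kcal/mol.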